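Isopropyl member: `CC(C)[C:9]1=[C:2](C)[CH2:8]N(C)[CH2:3]1>>CC(C)[c:9]1[c:2](C)[cH:8]n(C)[cH:3]1.[H][H]`

Tert-butyl member: `CN1[CH2:3][C:9](C(C)(C)C)=[C:2](C)[CH2:8]1>>Cn1[cH:3][c:9](C(C)(C)C)[c:2](C)[cH:8]1.[H][H]`

One class holds both reactions shown: taken from left to right as drawn, either one is a loss of dihydrogen from a five-membered ring (a 1,4-elimination across the ring).

Same in the isopropyl member and the tert-butyl member: the left-hand side is one molecule, a five-membered ring of four carbons and one nitrogen, with a methyl group on the nitrogen, a methyl group on C2 and a double bond between C9 and C2. C3 and C8 are the two ring carbons bonded to the nitrogen; each carries two hydrogens, among them H3 on C3 and H8 on C8. The right-hand side is two molecules: dihydrogen and the ring with one hydrogen on each of C3 and C8.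

Gone in both: H3-C3 and C8-H8. New in both: H3-H8. Inside the ring, C3-C9 rises to a double bond, C2-C8 rises to a double bond, and C9-C2 drops to a single bond.

The one group changed is the group on C9. The carbon bonded to C9 carries two methyl groups and a hydrogen in the isopropyl member, three methyl groups in the tert-butyl member. On both sides the group stands on C9, an atom whose ring bonds change. C9 is next to C3, which loses H3, and two ring bonds from C8, which loses H8.

The structures of reactants and products were optimised once, in the gas phase, and both media use them; only the medium changes; the reaction energies stay electronic and at B3LYP-D3(BJ)/def2-SVP; a difference of 1.0 kcal/mol or less is too close to call; above that, the lower reaction energy is the more negative or less positive one; a reaction energy is, for both members, the difference between the separate, relaxed molecules of the two sides, left-hand side subtracted from right-hand side.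

In the gas phase the isopropyl member shows a reaction energy of 6.8 kcal/mol, the tert-butyl member one of 4.7 kcal/mol; the difference comes to 2.1 kcal/mol, and the lower value belongs to the tert-butyl member.

In a conductor-like polarizable continuum model of acetonitrile, 5.3 kcal/mol is computed as the reaction energy of the isopropyl member, 3.2 kcal/mol as that of the tert-butyl member: the tert-butyl member is lower in reaction energy by 2.1 kcal/mol.

On paper, the tert-butyl member's reaction forwards and the isopropyl member's backwards add up to an exchange, whose energy is the tert-butyl member's reaction energy less the isopropyl member's.

The shifts from the gas phase to the conductor-like model of acetonitrile are -1.5 kcal/mol (the isopropyl member) and -1.5 kcal/mol (the tert-butyl member); the difference is -2.1 kcal/mol both times: unchanged to the tenth.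

The count for this class covers 213 pairs built from 178 reactions: a reaction energy shifts by 1.1 kcal/mol in the median, a difference by 0.1 kcal/mol (sizes only); eight in ten differences change by 0.3 kcal/mol at most; 88 pairs can be ranked in the gas phase, and in the conductor-like model of acetonitrile the ranking is unchanged in 82, reversed in none and lost, as too close, in 6; this pair was itself counted.

For one more pair from the class, estimate the difference in the conductor-like model of acetonitrile by the one in the gas phase; eight times out of ten the two lie within 0.3 kcal/mol; of the 88 ranked pairs the ranking survives in 82; one reaction energy alone shifts by 1.1 kcal/mol in the median, at least double the 0.1 kcal/mol of a difference; agreement between the two settings is counted; the accuracy of the continuum model is a separate matter.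

The rule holds exactly here: the difference is the same to the tenth at both settings; the ranking is the same both times: the tert-butyl member lies lower in the gas phase and in the conductor-like model of acetonitrile.

How often such an estimate holds was counted on some computed cases of the class; for further cases it may hold less often.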